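Which bonds have to be made and broken in `FC(F)(F)c1ccc(/[CH:9]=[CH:3]/[CH2:2][N:5]=[N+:8]=[N-:6])cc1>>FC(F)(F)c1ccc([C@@H:9]([N:6]=[N+:8]=[N-:5])[CH:3]=[CH2:2])cc1`? N6-C9 is the bond to make and N5-C2 is the bond to break. The step drawn here, read from left to right, is a [3,3]-sigmatropic shift of an allylic azide (Winstein rearrangement).

What do you have on the left? An allyl chain of three carbons, C2, C3 and C9, with an azide group on one end. C2 is a methylene carbon, and it bears N5, the azide nitrogen joined to carbon. C3 carries one hydrogen and stands between C2 and C9. C9 carries one hydrogen and a benzene ring, and that ring bears a trifluoromethyl group in the para position. The double bond between C3 and C9 is drawn trans.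

And the azide group? Its three nitrogens run N5, N8, N6. N8, in the middle, has the formal positive charge, N6, at the end, has the formal negative charge, and a double bond is drawn on each side of N8. Which atoms have to meet? N6 and C9, the two ends of the sequence N6, N8, N5, C2, C3, C9. In the same step C2-C3 rises to a double bond and C3-C9 drops to a single bond.

What is new on the right? C9 now bears N6, its hydrogen, the benzene ring and a vinyl group made of C3 and C2. It is a stereocentre, drawn as one enantiomer. C2 is a terminal methylene carbon. The azide group is joined to carbon through N6, and N5 is the end atom with the formal negative charge.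

Both barriers are electronic energies in the gas phase, counted from the reactant at its lowest located minimum, on geometries from B3LYP-D3(BJ)/def2-SVP. -2.8 kcal/mol: by so much this step's barrier moves from B3LYP/def2-SVP, 28.5 kcal/mol, to B3LYP-D3(BJ)/def2-SVP, 25.7 kcal/mol. The class's own record, 46 steps computed alike: a median move of -2.7 kcal/mol, eight of ten from -2.9 kcal/mol to -2.3 kcal/mol: this step lies inside that span. In eight of ten or more of these steps the class's median, added to the barrier at B3LYP/def2-SVP, gave the barrier at B3LYP-D3(BJ)/def2-SVP to within 0.4 kcal/mol: on a next step of the class computed alike allow for that much. For this step too the sum came within the allowance: 25.8 kcal/mol, 0.1 kcal/mol from its barrier at B3LYP-D3(BJ)/def2-SVP; taken as it is, the barrier at B3LYP/def2-SVP misses that at B3LYP-D3(BJ)/def2-SVP by 2.8 kcal/mol; this step is one of the 46 steps counted.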